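What could the forecaster see? It saw the structures, the bonds that change, the level and the medium, and it saw no number of the calculation. The step as drawn is `O=[S@@:6]1[CH2:4][C:3](c2ccccc2F)=[CH:2][CH2:1][O:5]1>>O=[S:6]=[O:5].Fc1ccccc1[C:3](=[CH2:4])[CH:2]=[CH2:1]`. What can be read from that drawing alone? The ring holds six atoms: S6, C4, C3, C2, C1 and O5. The fluorophenyl group stands on C3. C4-S6 breaks, and C1-O5 breaks. C4-C3 and C2-C1 each rise to a double bond, C3-C2 drops to a single bond, and O5-S6 gains double-bond character.

The step drawn here, read from left to right, is a retro-hetero-Diels-Alder loss of sulfur dioxide from a sultine to a diene.

What could not be read from the drawing was any height or any distance, and those had to be estimated. To the forecaster a sultine of this kind should lose sulfur dioxide under mild heating. The aryl group on C3 should help by conjugating with the forming diene. On this reasoning the forecaster guessed a figure for the barrier. The forecaster judged the carbon-sulfur bond the weaker and more polarizable of the two. It expected C4-S6 to be stretched well past its normal length at the transition state. C1-O5 should be stretched as well, by a distance of its own. Both bonds should be substantially but not fully broken at that point. The forecaster judged the fragments close in electronic energy to the ring. From these two thoughts it concluded that the transition state should lie in the middle of the path.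

What has to be known first is how high the climb goes. Unless something else is named, an energy here is an electronic energy at ωB97M-V/def2-TZVP on geometries from B3LYP-D3(BJ)/def2-SVP in the gas phase, and a barrier is counted from the reactant at its lowest located minimum. The calculation locates a saddle point with a single imaginary frequency of 366i cm-1, and the path runs in one stage. The climb to that saddle point comes to a barrier of 24.2 kcal/mol in electronic energy above the reactant at its lowest located minimum at ωB97M-V/def2-TZVP//B3LYP-D3(BJ)/def2-SVP in the gas phase. The blind forecast of 25.0 kcal/mol for the barrier in electronic energy above the reactant at its lowest located minimum at ωB97M-V/def2-TZVP//B3LYP-D3(BJ)/def2-SVP in the gas phase was 0.8 kcal/mol too high, which counts as a hit.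

What of the far end of the step? Next comes a reaction energy of 10.7 kcal/mol in electronic energy between the separate, relaxed molecules of the two sides at ωB97M-V/def2-TZVP//B3LYP-D3(BJ)/def2-SVP in the gas phase. At this level the separate fragments lie higher above the ring than the forecaster's guess of close energies suggested.

How far apart are the atoms of each breaking bond at the saddle point? For the carbon-sulfur bond the calculation gives a C4-S6 distance of 1.85 Å at the reactant end of the path and a C4-S6 distance of 2.20 Å at the transition state. The forecast of 2.45 Å for C4-S6 was 0.25 Å too long. The carbon-oxygen bond shows a C1-O5 distance of 1.43 Å at the reactant end of the path and a C1-O5 distance of 2.01 Å at the transition state. The forecast of 2.05 Å for C1-O5 was 0.04 Å too long, which counts as a hit.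

Distances alone leave open how much bonding remains. The charges are IAO charges and the bond orders are of Wiberg's kind, in the IAO basis, at B3LYP-D3(BJ)/def2-SVP. What remains of the two breaking bonds? The optimised structure has a bond order of 0.45 for C4-S6 at the transition state and a bond order of 0.37 for C1-O5. And the bonds whose order shifts along the way? Along the carbon chain stand a bond order of 1.31 for C4-C3, a bond order of 1.45 for C2-C1 and a bond order of 1.39 for C3-C2. Between oxygen and sulfur stands a bond order of 1.11 for O5-S6.

How does the charge sit on the atoms of the departing sulfur dioxide? The calculation places -0.56 e on O5 at the reactant end of the path and -0.70 e on O5 at the transition state. Sulfur shows 1.25 e on S6 at the reactant end of the path and 1.28 e on S6 at the transition state.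

Which motion carries the molecule over the saddle point? C4-S6 makes up 23% of the stretching of the two breaking bonds in the imaginary mode, and C1-O5 makes up 77% of the stretching of the two breaking bonds in the imaginary mode.

Where on the path, then, does this structure stand? C4-S6 has made 51% of its change in bond order at the transition state, and C1-O5 has made 63% of its change in bond order. The two breaking bonds have made 57% of their change in bond order on average. The blind forecast that the transition state would be central holds: this is a central transition state.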